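`CC[C:8]#[N+:2][O-:1].CC/[CH:6]=[CH:4]/C=O`

Working through the ethyl nitrile oxide step, for later. On one side C8 carries an ethyl group and is triply bonded to N2, and N2 carries O1, so the chain C8, N2, O1 has three atoms, with a formal plus on N2 and a formal minus on O1. On the other side C6 and C4 are joined by a double bond drawn trans: C6 carries an ethyl group, C4 carries a formyl group, and each of the two has one hydrogen.

The whole step as drawn: `CC[C:8]#[N+:2][O-:1].CC/[CH:6]=[CH:4]/C=O>>CC[C:8]1=[N:2][O:1][C@H:4](C=O)[C@H:6]1CC`.

Now walk through it from the ends of each partner. C8 and O1 are the two ends of the three-atom chain, and C6 and C4 are the two ends of the double bond, so two new bonds can join the partners into a ring. The product shows which end meets which: C8-C6 forms, and O1-C4 forms. The ethyl-bearing carbon of the chain is thus bonded to the ethyl-bearing alkene carbon, and the oxygen to the carbon with the formyl group. The product ring has five members, running C8, N2, O1, C4, C6. C6-C4 drops to a single bond. C8-N2 drops to a double bond, the one double bond in the ring. N2-O1 is drawn as a single bond on both sides, and the product is drawn with no formal charges. The formyl group and both ethyl groups stay outside the ring, on C4, C6 and C8, and C4 and C6 are drawn as stereocentres. At the transition state the reacting atoms form a ring of five atoms, and the formyl group's carbonyl is s-cis to the reacting C6-C4 double bond.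

No structure was relaxed in a solvent: each number there rests on single points at the gas-phase geometries and is set against the gas phase; energies are electronic, at B3LYP-D3(BJ)/def2-SVP, the barrier counted from the complex of the two partners; 0.5 kcal/mol or less counts as about the same.

The calculation gives a barrier of 13.7 kcal/mol in the gas phase.

For acetonitrile, the conductor-like model leaves the barrier unchanged to the tenth of a kcal/mol; SMD raises it by 0.3 kcal/mol: both count as about the same as in the gas phase.

For toluene, the conductor-like model leaves the barrier unchanged to the tenth of a kcal/mol; SMD raises it by 0.8 kcal/mol: the first counts as about the same as in the gas phase.

Acetonitrile and toluene leave the barrier about where the other does, 0.0 kcal/mol apart, both in the conductor-like model.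

The charges are IAO charges.

The labelled atoms are C8, N2 and O1 of the chain and C6 and C4 of the alkene; at them C8-C6 and O1-C4 form, C8-N2 drops to a double bond and C6-C4 drops to a single bond.

Signs aside, the labelled atoms bear 0.12 e less charge at the transition state than at the reactant end of the path.

Of every 100 steps computed alike whose labelled atoms bear over 0.10 e less charge, signs aside, at the transition state, acetonitrile in the conductor-like model lowers the barrier in 31, leaves it about the same in 36 and raises it in 33: this step is one of the 36 with about the same barrier; in SMD acetonitrile leaves this step's barrier about the same.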